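Both paths start from the same molecule and end at the same product, and the drawing tells most of the story before any calculation comes in. The whole change is this: `CC(=O)c1ccc([C:5]([O:6][CH2:8][CH:4]=[CH2:9])=[CH2:2])cc1>>CC(=O)c1ccc([C:5](=[O:6])[CH2:2][CH2:9][CH:4]=[CH2:8])cc1`.

Start with the reactant, `CC(=O)c1ccc([C:5]([O:6][CH2:8][CH:4]=[CH2:9])=[CH2:2])cc1`. A benzene ring carries an acetyl group on one side and C5 on the opposite side. C5 holds the methylene end C2 through a double bond and O6 through a single bond. O6 is bonded to C8, C8 is bonded to C4, and C4 holds the methylene end C9 through a double bond. Count along that chain: C2, C5, O6, C8, C4 and C9 make six atoms, and a bond between the two ends closes them into a ring. The acetyl group and the benzene ring stand outside this ring of atoms and look the same on both sides of the arrow.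

Now the bookkeeping, which is the same for both paths. C2-C9 forms and O6-C8 breaks. C5-O6 rises to a double bond, and C2-C5 drops to a single bond. C8-C4 rises to a double bond, and C4-C9 drops to a single bond. In the product, `CC(=O)c1ccc([C:5](=[O:6])[CH2:2][CH2:9][CH:4]=[CH2:8])cc1`, C5 is a ketone carbon, and the chain from it runs through C2, C9 and C4 to a new methylene end at C8.

With the bonds identical, the fork lies in shape alone, and the two paths go by the names chair and boat. On the chair path the six atoms of the ring lie roughly as in the chair form of cyclohexane at the saddle point, and on the boat path roughly as in the boat form. What does each saddle point look like? How high is each barrier? And what differs between the two transition states?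

Take the chair path. Its saddle point has lengths of 2.30 Å for C2-C9 and 1.87 Å for O6-C8 at the chair transition state. To judge the progress of these bonds, note that the bond orders are of Wiberg's kind, in the IAO basis, at B3LYP-D3(BJ)/def2-SVP. On that scale, the two forming and breaking bonds have made 41% of their change in bond order on average at the chair transition state.

Turn to the boat path. Its saddle point has lengths of 2.39 Å for C2-C9 and 1.94 Å for O6-C8 at the boat transition state. There, the two forming and breaking bonds have made 43% of their change in bond order on average. Where along the way does each saddle point stand? The transition state is central in both paths.

Next come the energies, and energies are given in electronic energy at ωB97M-V/def2-TZVP//B3LYP-D3(BJ)/def2-SVP in the gas phase and a barrier is counted from the reactant at its lowest located minimum, unless something else is named. For the height of the two barriers, from the chair path to the boat path the barrier in electronic energy above the reactant at its lowest located minimum at ωB97M-V/def2-TZVP//B3LYP-D3(BJ)/def2-SVP in the gas phase goes up by 4.8 kcal/mol, from 29.6 kcal/mol to 34.4 kcal/mol. With both heights on the page, the chair path is favoured over the boat path, of the paths computed. A second pair of barriers comes with the calculation, and the barrier in electronic energy above the reactant at its lowest located minimum at B3LYP-D3(BJ)/def2-SVP in the gas phase on the boat path, 28.8 kcal/mol, is higher than that on the chair path, 24.7 kcal/mol. Both paths arrive at one product, and the reaction energy in electronic energy between the reactant and the product, each at its lowest located minimum at ωB97M-V/def2-TZVP//B3LYP-D3(BJ)/def2-SVP in the gas phase on the chair path, -20.2 kcal/mol, and that on the boat path, -20.2 kcal/mol, are about the same.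

What differs between the two saddle points? Begin with the new bond: C2-C9 at the chair transition state, 2.30 Å, is shorter than that bond at the boat transition state, 2.39 Å. How evenly do the two bonds move at each saddle point? In the calculation, the synchronicity at the chair transition state, 0.82, is larger than that at the boat transition state, 0.71. Which bond has come further on the boat path? O6-C8 is further along than C2-C9 at the boat transition state. Then there is the breaking bond, where O6-C8 at the boat transition state, 1.94 Å, is longer than that bond at the chair transition state, 1.87 Å. Does the O6-C8 distance at the transition state go along with the barrier here?

In this pair the lower barrier in electronic energy above the reactant at its lowest located minimum at ωB97M-V/def2-TZVP//B3LYP-D3(BJ)/def2-SVP in the gas phase goes with the shorter O6-C8 distance at the transition state.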